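On seeing `C[c:5]1o[c:3](=O)[n:1](C)[c:8]1O` and `C/[N:1]=[C:8](\O)[C:5]1(C)O[C:3]1=O` side by side, the forecaster thought of a ring contraction that should cost a great deal of energy. The drawn structures say what has to happen. In the reactant C3 is the carbonyl carbon of a five-membered ring and is bonded to the ring oxygen and to N1. In the product the same carbon is bonded to the ring oxygen and to C5 inside a three-membered ring, and N1 stands outside that ring, doubly bonded to C8, which bears the hydroxyl group. N1-C3 breaks and C3-C5 forms, so the carbonyl carbon migrates from nitrogen to carbon.

The forecaster reasoned that the reactant is stabilised by delocalisation around its whole ring. It reasoned that N1-C3 is strengthened by donation from the nitrogen lone pair into the carbonyl group. The small ring of the product was expected to force narrow angles at C3 and C5 and to interrupt the conjugation. The new imidate unit on C8 was expected to compensate only in part. The forecaster concluded that the product should lie well above the reactant, and that the transition state should therefore look like the product. On this reasoning C3 would have to travel a long way toward C5 at the saddle point, and N1-C3 would have to be stretched considerably. The barrier should then be very high, since lost delocalisation and the cost of the small ring would both enter it.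

The reacting atoms N1, C3, C5 and C8 form a ring of four atoms at the saddle point, and the geometry of that ring comes next. The optimised structure has C3-C5 measuring 1.73 Å at the transition state, on the way to C3-C5 measuring 1.47 Å at the product end of the path. For this closing contact, the blind forecast of 1.85 Å for C3-C5 at the transition state came out 0.12 Å too long, which counts as a hit. The bond that opens starts with N1-C3 measuring 1.38 Å at the reactant end of the path, and the saddle point shows N1-C3 measuring 1.83 Å at the transition state. The forecast of 2.00 Å for N1-C3 came out 0.17 Å too long.

How far the two bonds have changed is a question of bond orders; the bond orders are of Wiberg's kind, in the IAO basis and the charges are IAO charges, at B3LYP-D3(BJ)/def2-SVP. The calculation finds C3-C5 with a bond order of 0.47 at the transition state and N1-C3 with a bond order of 0.48. Counted as progress, C3-C5 stands at 51% of its change in bond order, and N1-C3 stands at 58% of its change in bond order. Over both bonds, the two forming and breaking bonds have made 55% of their change in bond order on average. As to where the saddle point lies along the path, the blind forecast that the transition state would be late does not hold: this is a central transition state.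

The two bonds of the four-atom ring that are kept appear as N1-C8 with a bond order of 1.46 at the transition state and C8-C5 with a bond order of 1.18. The motion across the saddle point is described by a single imaginary frequency of 598i cm-1, and the path has a single stage.

What remains is the energy, for which a convention is needed: barriers are counted from the minimum at the reactant end of the path; unless something else is named they are given in electronic energy, in the gas phase, at ωB97M-V/def2-TZVP//B3LYP-D3(BJ)/def2-SVP. Between the two ends, the computation yields a reaction energy in electronic energy between the minima at the two ends of the path at ωB97M-V/def2-TZVP//B3LYP-D3(BJ)/def2-SVP in the gas phase that comes to 34.4 kcal/mol. The climb to the saddle point comes out as a 72.4 kcal/mol barrier in electronic energy above the minimum at the reactant end of the path at ωB97M-V/def2-TZVP//B3LYP-D3(BJ)/def2-SVP in the gas phase. Concerning this height, the blind forecast of 62.0 kcal/mol for the barrier in electronic energy above the minimum at the reactant end of the path at ωB97M-V/def2-TZVP//B3LYP-D3(BJ)/def2-SVP in the gas phase came out 10.4 kcal/mol too low.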